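Start with what is drawn: `Br[C:9]#[N+:6][O-:3].Cc1ccc(/[CH:1]=[CH:2]\C)cc1>>Cc1ccc([C@H:1]2[C:9](Br)=[N:6][O:3][C@H:2]2C)cc1`. C9 carries a bromine atom and is bonded to N6, which holds the formal positive charge; N6 is bonded to O3, which holds the formal negative charge. C1 bears a benzene ring that has a methyl group of its own, opposite the point of attachment. C2 bears a methyl group, and C1 and C2 each keep one hydrogen. Two bonds form, C9-C1 and O3-C2, so a ring of five atoms closes, C9-N6 drops from a triple to a double bond, and C1-C2 drops to a single bond.

The step drawn here, read from left to right, is a 1,3-dipolar cycloaddition of a nitrile oxide to an alkene.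

What has to be known here? How high the saddle point stands, certainly, but a height needs terms. Which kind of energy is meant, counted from where, at which level, in which medium? And does the figure stay put when one of these choices changes? The terms come at once: what follows is electronic energy at ωB97M-V/def2-TZVP on geometries from B3LYP-D3(BJ)/def2-SVP in the gas phase, with each barrier counted from the separated molecules, wherever nothing else is named. On those terms the calculation arrives at a barrier of 9.7 kcal/mol at ωB97M-V/def2-TZVP//B3LYP-D3(BJ)/def2-SVP in the gas phase, in electronic energy, above the separated molecules.

Does zero-point energy alter that figure? Its inclusion gives a barrier of 10.0 kcal/mol at ωB97M-V/def2-TZVP//B3LYP-D3(BJ)/def2-SVP in the gas phase, in electronic energy with zero-point energy, above the separated molecules. The barrier, counted from the separated molecules, moves by 0.3 kcal/mol when electronic energy with zero-point energy takes the place of electronic energy at B3LYP-D3(BJ)/def2-SVP in the gas phase: the two values count as about the same. The next question concerns enthalpy, where the saddle point stands at a barrier of 9.5 kcal/mol at ωB97M-V/def2-TZVP//B3LYP-D3(BJ)/def2-SVP in the gas phase, in enthalpy, above the separated molecules.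

The free energy of activation is the difference in free energy between the saddle point and the starting molecules, the quantity that rate theory ties to the rate constant. What is its value? The calculation places it at a barrier of 20.9 kcal/mol at ωB97M-V/def2-TZVP//B3LYP-D3(BJ)/def2-SVP in the gas phase, in free energy (harmonic, 1 atm), above the separated molecules. The barrier, counted from the separated molecules, rises by 11.2 kcal/mol when free energy (harmonic, 1 atm) takes the place of electronic energy at B3LYP-D3(BJ)/def2-SVP in the gas phase. Do the low modes matter? Their treatment gives a barrier of 21.9 kcal/mol at ωB97M-V/def2-TZVP//B3LYP-D3(BJ)/def2-SVP in the gas phase, in free energy (low modes after Grimme, 1 atm), above the separated molecules. And the standard state? Changing it gives a barrier of 19.0 kcal/mol at ωB97M-V/def2-TZVP//B3LYP-D3(BJ)/def2-SVP in the gas phase, in free energy (harmonic, 1 M), above the separated molecules. Both choices made at once give a barrier of 20.0 kcal/mol at ωB97M-V/def2-TZVP//B3LYP-D3(BJ)/def2-SVP in the gas phase, in free energy (low modes after Grimme, 1 M), above the separated molecules.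

A sceptic now asks about the method itself, with the geometries left alone. With the saddle point and the minima on both sides kept as optimised at B3LYP-D3(BJ)/def2-SVP, the barrier in electronic energy above the separated molecules in the gas phase comes to 5.1 kcal/mol at B3LYP-D3(BJ)/def2-SVP, 7.0 kcal/mol at B3LYP-D3(BJ)/def2-TZVP, 13.4 kcal/mol at M06-2X/def2-TZVP, 7.6 kcal/mol at PBE0-D3(BJ)/def2-TZVP and 9.7 kcal/mol at ωB97M-V/def2-TZVP. How large is each shift against the level of the geometry? Going from B3LYP-D3(BJ)/def2-SVP to B3LYP-D3(BJ)/def2-TZVP//B3LYP-D3(BJ)/def2-SVP, in electronic energy in the gas phase, raises the barrier, counted from the separated molecules, by 1.9 kcal/mol. Likewise, going from B3LYP-D3(BJ)/def2-SVP to PBE0-D3(BJ)/def2-TZVP//B3LYP-D3(BJ)/def2-SVP, in electronic energy in the gas phase, raises the barrier, counted from the separated molecules, by 2.5 kcal/mol. Finally, going from B3LYP-D3(BJ)/def2-SVP to M06-2X/def2-TZVP//B3LYP-D3(BJ)/def2-SVP, in electronic energy in the gas phase, raises the barrier, counted from the separated molecules, by 8.3 kcal/mol.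

What does a surrounding continuum do to the figure? At B3LYP-D3(BJ)/def2-SVP, in electronic energy, a conductor-like polarizable continuum model of acetonitrile in place of the gas phase raises the barrier, counted from the separated molecules, by 1.9 kcal/mol. At B3LYP-D3(BJ)/def2-SVP, in electronic energy, the SMD (solvation model based on density) continuum model of acetonitrile in place of the gas phase raises the barrier, counted from the separated molecules, by 1.3 kcal/mol. At B3LYP-D3(BJ)/def2-SVP, in electronic energy, a conductor-like polarizable continuum model of toluene in place of the gas phase moves the barrier, counted from the separated molecules, by 1.0 kcal/mol: the two values count as about the same. At B3LYP-D3(BJ)/def2-SVP, in electronic energy, the SMD (solvation model based on density) continuum model of toluene in place of the gas phase raises the barrier, counted from the separated molecules, by 1.4 kcal/mol.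

Where does the step lead? The path ends with a -43.8 kcal/mol reaction energy at B3LYP-D3(BJ)/def2-SVP in the gas phase, in electronic energy, between the minima at the two ends of the path. The step delivers a -54.1 kcal/mol reaction energy at ωB97M-V/def2-TZVP//B3LYP-D3(BJ)/def2-SVP in the gas phase, in electronic energy, between the minima at the two ends of the path.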